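Confronted with `C/[C:3](=[N:5]\c1ccco1)[O:1][c:7]1ccccc1>>C[C:3]([N:5](c1ccco1)[c:7]1ccccc1)=[O:1]`, a reader's opening thought is of a phenyl group travelling from oxygen to nitrogen. As drawn, from left to right, this step is a Chapman rearrangement. In the drawing on the left, O1 bridges C3 and the phenyl ipso carbon C7, while N5 is double-bonded to C3 and carries the furan ring. In the drawing on the right, N5 carries three groups: the furan ring, the phenyl ring and the acetyl group, whose carbon C3 now bears O1 as a carbonyl oxygen. C7-N5 forms and C7-O1 breaks. Alongside them, O1-C3 rises to a double bond and C3-N5 drops to a single bond. The methyl group stays on C3.

The forecaster reasoned that C7 could only travel across the short bridge between O1 and N5. It pictured C3, N5, C7 and O1 closing a tight ring, with C7 partly bound to both heteroatoms. The forecaster thought of the imine nitrogen as attacking the ipso carbon, with the oxygen departing. It reasoned that the ring carbon would be forced toward a tetrahedral geometry that should take up negative charge. The forecaster judged that an unsubstituted phenyl ring would stabilise that charge only weakly. The furyl group on N5 was thought to reduce the nucleophilicity of that nitrogen somewhat. The forecaster concluded that the tight ring and the poorly activated phenyl ring would both add to the barrier. For the geometry, the forecaster expected C7 to sit roughly equidistant from O1 and N5. It reasoned that the short sides of the ring would confine both partial bonds to a narrow range of distances. The forecaster assumed that the forming carbon-nitrogen bond would be slightly longer than the breaking carbon-oxygen bond at the saddle point. The forecaster concluded that bond making and bond breaking would keep pace and that the transition state would be central.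

The energies come next. Barriers are counted from the reactant at its lowest located minimum; unless something else is named they are given in free energy (harmonic, 1 M), in the gas phase, at PBE0-D3(BJ)/def2-SVP//B3LYP-D3(BJ)/def2-SVP. Across the whole step the calculation finds a reaction energy of -14.1 kcal/mol in free energy (harmonic, 1 M) between the separate, relaxed molecules of the two sides at PBE0-D3(BJ)/def2-SVP//B3LYP-D3(BJ)/def2-SVP in the gas phase. The path to the product passes over a 42.4 kcal/mol barrier in free energy (harmonic, 1 M) above the reactant at its lowest located minimum at PBE0-D3(BJ)/def2-SVP//B3LYP-D3(BJ)/def2-SVP in the gas phase. The blind forecast of 37.0 kcal/mol for the barrier in free energy (harmonic, 1 M) above the reactant at its lowest located minimum at PBE0-D3(BJ)/def2-SVP//B3LYP-D3(BJ)/def2-SVP in the gas phase was 5.4 kcal/mol too low.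

Attention turns to the saddle point itself, a structure with a single imaginary frequency of 601i cm-1. The leaving oxygen starts out with C7-O1 measuring 1.39 Å at the reactant end of the path. The saddle point has C7-O1 measuring 1.80 Å at the transition state. The forecast of 1.92 Å for C7-O1 was 0.12 Å too long, which counts as a hit. The nitrogen side is read from the other end, with C7-N5 measuring 1.44 Å at the product end of the path. The optimised saddle point has C7-N5 measuring 1.90 Å at the transition state. The forecast of 1.98 Å for C7-N5 was 0.08 Å too long, which counts as a hit.

Now the motion across the saddle point. C7-O1 makes up 63% of the stretching of the two forming and breaking bonds in the imaginary mode, and C7-N5 makes up 37% of the stretching of the two forming and breaking bonds in the imaginary mode.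

How far the bonds have come needs a measure of its own, and here the bond orders are of Wiberg's kind, in the IAO basis and the charges are IAO charges, at B3LYP-D3(BJ)/def2-SVP. The two bonds at C7 show a bond order of 0.46 for C7-N5 at the transition state and a bond order of 0.50 for C7-O1. The two bonds at C3 show a bond order of 1.35 for O1-C3 and a bond order of 1.44 for C3-N5. On the oxygen, the calculation pairs a charge of -0.30 e on O1 at the reactant end of the path with a charge of -0.39 e on O1 at the transition state. On the nitrogen, it pairs a charge of -0.33 e on N5 at the reactant end of the path with a charge of -0.25 e on N5 at the transition state. In terms of progress, C7-O1 has made 49% of its change in bond order, and C7-N5 has made 46% of its change in bond order. On average the two forming and breaking bonds stand at 48% of their change in bond order. C7-O1 and C7-N5 are about equally far along at the transition state. Along the path the bonds change in one stage. The blind forecast that the transition state would be central holds: the saddle point is central.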